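Picture yourself where the forecaster sat. What was in view? The drawn structures, the list of bonds that change, and the question. What was hidden? Every number of the calculation.

The reactant is `C[CH:1](C)[NH:5][C:3](N)=O`, and the two products are `C[C:1](C)=[NH:5]` and `N[CH:3]=O`. You can read the changes off the drawing. H1 sits on C1 in the reactant and on C3 in the product, so C1-H1 breaks and C3-H1 forms. N5-C3 breaks, which divides the molecule into two. C1-N5 rises to a double bond. At the transition state the reacting atoms C1, H1, C3 and N5 form a ring of four atoms.

How did the forecaster go on from there? The forecaster reasoned that a ring this small would be costly to close. It reasoned that H1 would have to arrive much like a hydride at C3, and it thought the two nitrogen atoms on C3 should make that carbon a poor receiver. Giving up the bond between N5 and C3 was expected to cost further stabilisation of the urea unit. The forecaster argued that the two methyl groups on C1 should steady a positive charge there, and that the lone pair on N5 should help H1 to leave. The remaining amino group was expected to steady the fragment around C3, and the forecaster concluded that these helps should keep the barrier in the lower part of its range. For the geometry, the forecaster pictured N5-C3 as largely broken, with C1-H1 expected to be clearly stretched and H1 bridging towards C3. The forecaster judged the transition state to be late, since it expected a strongly elongated heavy-atom bond and products above the reactant in energy.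

The RGD1 data set gives the saddle point and the energies: electronic energies at B3LYP-D3/TZVP in the gas phase, each side as the set optimised it, each molecule on its own. Ours, on the set's geometries, are the bond orders (Wiberg, IAO basis) and the IAO charges, at B3LYP-D3(BJ)/def2-SVP. The set assigned the saddle point to this reaction with a trained classifier, and it reports no path followed from it at a DFT level.

Where does H1 sit at the saddle point? The optimised structure has C1-H1 at 1.64 Å at the transition state. On that distance, the forecast of 1.35 Å for C1-H1 came out 0.29 Å too short. Its new partner comes next: C1-H1 at the transition state, 1.64 Å, is longer than C3-H1, 1.25 Å. And the bond between the two heavy atoms? The calculation finds N5-C3 at 1.66 Å at the transition state. The forecast of 2.10 Å for N5-C3 came out 0.44 Å too long.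

How far has each bond come? In bond orders, C1-H1 stands at 75% of its change in bond order, and N5-C3 stands at 43% of its change in bond order. For the new bond, C3-H1 stands at 66% of its change in bond order. Over the whole set, on average the three forming and breaking bonds stand at 62% of their change in bond order. As to where the saddle point lies: the blind forecast that the transition state would be late holds: the saddle point is late.

Now the energies. Between the two sides you find a reaction energy of 24.7 kcal/mol. The back reaction has a 65.7 kcal/mol reverse barrier above the separate products. How high is the forward climb? It comes out as a 90.5 kcal/mol barrier above the reactant. Against this number, the blind forecast of 84.0 kcal/mol for the barrier came out 6.5 kcal/mol too low.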